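Question: for the step `[CH:1]#[N+:4][S-:2].C[C:9](C)=[CH:3]C=O>>C[C:9]1(C)[CH:1]=[N:4][S:2][C@@H:3]1C=O`, what barrier does the calculation give, and where does that barrier stand among the steps of its class?

As drawn, from left to right, this step is a 1,3-dipolar cycloaddition of a nitrile sulfide to an alkene.

Start with what stands on the reacting atoms. The nitrile sulfide `[CH:1]#[N+:4][S-:2]` is a chain of three heavy atoms: C1, N4 and S2. C1 is the carbon end; it carries one hydrogen and is joined to N4 by a triple bond. N4 stands in the middle and bears the formal positive charge. S2 is the terminal sulfur and bears the formal negative charge. In the alkene `C[C:9](C)=[CH:3]C=O` the double bond runs between C9 and C3. C9 carries two methyl groups and no hydrogen. C3 carries one hydrogen and the aldehyde group, whose carbon-oxygen double bond lies one single bond away from the C9-C3 double bond.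

Two bonds form in this step. The new C1-C9 bond joins the carbon end of the nitrile sulfide to the carbon with the two methyl groups, and the new S2-C3 bond joins the sulfur end to the carbon with the aldehyde group. C1-N4 drops to a double bond, and C9-C3 drops to a single bond. The product `C[C:9]1(C)[CH:1]=[N:4][S:2][C@@H:3]1C=O` has a new five-membered ring of three carbons, one nitrogen and one sulfur, with a carbon-nitrogen double bond in it and no formal charges. C9 now bears four carbon neighbours, and C3, with its hydrogen, sulfur, aldehyde group and C9, is a stereocentre, drawn with one configuration.

Counted from the separated molecules: electronic energies, gas phase, geometries from B3LYP-D3(BJ)/def2-SVP throughout. At M06-2X/def2-TZVP this step's barrier is 9.9 kcal/mol, at ωB97M-V/def2-TZVP 9.2 kcal/mol: a move by -0.7 kcal/mol. The 453 steps of its class computed alike show -1.4 kcal/mol in the median for that change, eight of ten between -2.0 kcal/mol and -0.9 kcal/mol: this step lies over the upper end of that span. For a next step of this class computed alike: add the class's median to the barrier at M06-2X/def2-TZVP and allow for 0.6 kcal/mol: so near the sum came to the barrier at ωB97M-V/def2-TZVP in eight of ten or more of these steps. This step's own sum, 8.5 kcal/mol, misses its barrier at ωB97M-V/def2-TZVP by 0.7 kcal/mol: more than the allowance.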